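`FC(F)(F)[C@H:1]([CH2:8][CH:6]=[CH2:9])[C:4](c1ccccc1)=[CH2:2]`

Let us start with what sits on the reacting atoms. C1 carries the trifluoromethyl group, a hydrogen and C8, and C4 next to it carries the phenyl group. C4 is double-bonded to the methylene end C2. C8 is joined to C6, which is double-bonded to the methylene end C9. We write the step out: `FC(F)(F)[C@H:1]([CH2:8][CH:6]=[CH2:9])[C:4](c1ccccc1)=[CH2:2]>>FC(F)(F)/[CH:1]=[C:4](/c1ccccc1)[CH2:2][CH2:9][CH:6]=[CH2:8]`.

As drawn, from left to right, this step is a Cope rearrangement.

C9-C2 forms, C8-C1 breaks, C6-C8 rises to a double bond, C1-C4 rises to a double bond, C9-C6 drops to a single bond, and C4-C2 drops to a single bond. At the transition state, C2, C4, C1, C8, C6 and C9 form a ring of six atoms, in a chair.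

From the structures one would expect partial radical character to build up at C4. The forecaster reasoned that the phenyl group would delocalize that character and bring the barrier down. It expected the trifluoromethyl group on C1 to help a little as a weak stabilizer of the partial radical there.

Then the overall balance. The forecaster reasoned that the new alkene would carry one more substituent and keep its conjugation with the phenyl group. It expected the release of the tertiary center to help as well. The step should then run downhill, though the trifluoromethyl group on a vinylic carbon should temper that.

Now we come to the height of the climb. Barriers are counted from the reactant at its lowest located minimum; unless something else is named they are given in electronic energy, in the gas phase, at ωB97M-V/def2-TZVP//B3LYP-D3(BJ)/def2-SVP. The saddle point stands at a barrier of 36.8 kcal/mol in electronic energy above the reactant at its lowest located minimum at ωB97M-V/def2-TZVP//B3LYP-D3(BJ)/def2-SVP in the gas phase. The blind forecast of 30.0 kcal/mol for the barrier in electronic energy above the reactant at its lowest located minimum at ωB97M-V/def2-TZVP//B3LYP-D3(BJ)/def2-SVP in the gas phase came out 6.8 kcal/mol too low.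

Let us ask where the count begins. The path starts from a minimum of its own, and the calculation has a barrier of 35.8 kcal/mol in electronic energy above the minimum at the reactant end of the path at ωB97M-V/def2-TZVP//B3LYP-D3(BJ)/def2-SVP in the gas phase.

Next we keep the geometries and change the level. The barrier in electronic energy above the reactant at its lowest located minimum in the gas phase, always with the saddle point and the minima on both sides as optimised at B3LYP-D3(BJ)/def2-SVP, comes to 29.7 kcal/mol at B3LYP-D3(BJ)/def2-SVP, 33.4 kcal/mol at M06-2X/6-311+G(d,p), 27.3 kcal/mol at PBE0-D3(BJ)/def2-SVP and 36.8 kcal/mol at ωB97M-V/def2-TZVP. We take the level of the geometries as our reference. In electronic energy in the gas phase, the change from B3LYP-D3(BJ)/def2-SVP to M06-2X/6-311+G(d,p)//B3LYP-D3(BJ)/def2-SVP raises the barrier, counted from the reactant at its lowest located minimum, by 3.8 kcal/mol. In electronic energy in the gas phase, the change from B3LYP-D3(BJ)/def2-SVP to PBE0-D3(BJ)/def2-SVP//B3LYP-D3(BJ)/def2-SVP lowers the barrier, counted from the reactant at its lowest located minimum, by 2.4 kcal/mol.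

Last come the continuum media, two models for each of two solvents, and we begin with the first solvent. Going from the gas phase to a conductor-like polarizable continuum model of toluene at B3LYP-D3(BJ)/def2-SVP, in electronic energy, moves the barrier, counted from the reactant at its lowest located minimum, by 0.0 kcal/mol, which counts as about the same, while going from the gas phase to the SMD (solvation model based on density) continuum model of toluene at B3LYP-D3(BJ)/def2-SVP, in electronic energy, lowers the barrier, counted from the reactant at its lowest located minimum, by 1.2 kcal/mol. The second solvent gets the same two models. Going from the gas phase to a conductor-like polarizable continuum model of acetonitrile at B3LYP-D3(BJ)/def2-SVP, in electronic energy, moves the barrier, counted from the reactant at its lowest located minimum, by 0.1 kcal/mol, which counts as about the same, while going from the gas phase to the SMD (solvation model based on density) continuum model of acetonitrile at B3LYP-D3(BJ)/def2-SVP, in electronic energy, lowers the barrier, counted from the reactant at its lowest located minimum, by 1.2 kcal/mol.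

Where does the step lead? The path yields a reaction energy of -0.5 kcal/mol in electronic energy between the minima at the two ends of the path at ωB97M-V/def2-TZVP//B3LYP-D3(BJ)/def2-SVP in the gas phase. The geometry's level gives a reaction energy of -0.6 kcal/mol in electronic energy between the minima at the two ends of the path at B3LYP-D3(BJ)/def2-SVP in the gas phase. The two sides show a reaction energy of 0.4 kcal/mol in electronic energy between the separate, relaxed molecules of the two sides at ωB97M-V/def2-TZVP//B3LYP-D3(BJ)/def2-SVP in the gas phase. The blind forecast of -10.0 kcal/mol for the reaction energy in electronic energy between the separate, relaxed molecules of the two sides at ωB97M-V/def2-TZVP//B3LYP-D3(BJ)/def2-SVP in the gas phase came out 10.4 kcal/mol too low.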